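What are the barrier and the shape of the transition state for the rearrangement `C[CH:6]1[CH2:2][C:5]1(C)[C:3](=O)O>>C/[CH:6]=[C:5](\C)[CH2:2][C:3](=O)O`?

The forecaster had the two structures, the bonds that change, the level of theory, the medium and the question. It saw no energy, no length, no bond order and no charge from the calculation.

The structures alone say a good deal. The reactant holds a three-membered ring of C2, C5 and C6. C5 carries a methyl group and the carboxyl carbon C3, C6 carries a methyl group and one hydrogen, and C2 is a methylene carbon. In the product the ring is gone. C3 is now bonded to C2, and C5 and C6 are joined by a double bond. The step has one reactant and one product, so nothing is lost or gained. The new bond C2-C3 forms, while C5-C3 and C6-C2 break, and C5-C6 rises to a double bond.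

The forecaster pictured a skeletal shift in which C3 would migrate from C5 to C2 across one edge of the ring. It reasoned that three bonds changing at once around a small ring would demand a loosened ring with C3 hovering between C5 and C2. The forecaster judged the carboxyl group to be a poor migrating group. It argued that the migrating carbon would have no lone pair with which to bridge easily. It thought that the concerted motion of three bonds with a bridging carbon would be costly. It concluded that this cost would govern the height of the barrier.

For the geometry, the forecaster expected C2-C3 to be still long at the transition state because C3 would be only partway across. It reasoned that the opening of the ring would drive the cleavage of C6-C2 alongside the migration, and it expected that bond to be stretched well beyond its ring value. The forecaster assumed a synchronous motion and judged that the transition state would lie near the middle of the path.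

For the energy of the step, barriers are counted from the minimum at the reactant end of the path; unless something else is named they are given in electronic energy, in the gas phase, at ωB97M-V/def2-TZVP//B3LYP-D3(BJ)/def2-SVP. The step as a whole comes with a -1.5 kcal/mol reaction energy in electronic energy between the minima at the two ends of the path at ωB97M-V/def2-TZVP//B3LYP-D3(BJ)/def2-SVP in the gas phase. The climb to the transition state is the main result: the calculation gives a barrier of 84.3 kcal/mol in electronic energy above the minimum at the reactant end of the path at ωB97M-V/def2-TZVP//B3LYP-D3(BJ)/def2-SVP in the gas phase. The blind forecast of 57.0 kcal/mol for the barrier in electronic energy above the minimum at the reactant end of the path at ωB97M-V/def2-TZVP//B3LYP-D3(BJ)/def2-SVP in the gas phase was 27.3 kcal/mol too low.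

The geometry starts from C5-C3 measuring 1.49 Å at the reactant end of the path and C6-C2 measuring 1.49 Å. At the opposite side stands C2-C3 measuring 1.52 Å at the product end of the path. Between these two ends the calculation places C2-C3 measuring 1.55 Å at the transition state. The forecast of 2.20 Å for C2-C3 was 0.65 Å too long. For the ring bond that opens, the optimised structure has C6-C2 measuring 2.09 Å. The forecast of 2.05 Å for C6-C2 was 0.04 Å too short, which counts as a hit. The third of these bonds can be set beside it: C5-C3 at the transition state, 1.64 Å, is shorter than C6-C2, 2.09 Å.

The remaining question is the character of the transition state, and charges are IAO charges and bond orders are Wiberg bond orders in the IAO basis, at B3LYP-D3(BJ)/def2-SVP. The step takes the carboxyl carbon from a charge of 0.52 e on C3 at the reactant end of the path to a charge of 0.47 e on C3 at the transition state. For the methylene carbon the calculation has a charge of -0.26 e on C2 at the reactant end of the path beside a charge of -0.23 e on C2 at the transition state. Its partner in the opening ring bond has a charge of -0.10 e on C6 at the reactant end of the path beside a charge of 0.02 e on C6 at the transition state.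

The bonds themselves come next, with C2-C3 with a bond order of 0.83 and C5-C3 with a bond order of 0.70. The ring carbons add C6-C2 with a bond order of 0.40 and C5-C6 with a bond order of 1.38. C2-C3 has made 87% of its change in bond order, while C5-C3 has made 30% of its change in bond order. C6-C2 has made 60% of its change in bond order. The three forming and breaking bonds have made 59% of their change in bond order on average, with a synchronicity of 0.75 at the transition state. The motion is thus less synchronous than the forecaster assumed. Along the path C5-C3 lags behind C2-C3, and along the path the bonds change in one stage. The blind forecast that the transition state would be central holds: the transition state is central.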